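`COC(=O)[c:6]1nc[cH:2][n:1][n:3]1.CCO[C:4]#[CH:7]`

Start with what is drawn. The ester group sits on C6 of the six-membered ring, and C6 is bonded to N3. C2 carries a hydrogen and is bonded to N1, and N1 is bonded to N3. On the other partner the ethoxy group sits on C4, and C7 at the other end of the triple bond carries a hydrogen. The reaction as drawn is `COC(=O)[c:6]1nc[cH:2][n:1][n:3]1.CCO[C:4]#[CH:7]>>CCO[c:4]1[c:6](C(=O)OC)nc[cH:2][cH:7]1.[N:1]#[N:3]`. Two bonds form, C6-C4 and C2-C7, and two break, C6-N3 and N1-C2, and N1 and N3 leave as dinitrogen. The new six-membered ring keeps the ester group on C6, next to its ring nitrogen, and the ethoxy group on C4.

The step drawn here, read from left to right, is a Diels-Alder reaction of a triazine or pyridazine with an alkyne in which dinitrogen leaves in the same kinetic step. From the saddle point the path followed at this level leads down to the aromatic ring and N2 and passes the bicyclic adduct's geometry without stopping at a minimum.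

The forecaster reasoned that the ring nitrogens and the ester group made the ring poor in electrons, and that the ethoxy group pushed electron density onto C7. It expected a strong polar match between C7 and C2. The forecaster concluded that C2-C7 should change before N1-C2. Nitrogen should leave only once the new carbon-carbon bonds had formed. It expected a path in two stages through a single transition state, first bond formation and then loss of nitrogen. The forecaster judged that the transition state would be central. The forecaster argued that the good match of the partners should help the barrier, and that giving up the ring's aromatic character should hurt it.

Now the calculation. Unless something else is named, an energy here is an electronic energy at B3LYP-D3(BJ)/def2-SVP in the gas phase, and a barrier is counted from the complex of the two partners. The charges are IAO charges and the bond orders are of Wiberg's kind, in the IAO basis.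

Where does the transition state lie? The transition state comes at 16% of the stretch of the path in which the bonds change. The bonds to watch there are C2-C7 and C6-C4: 16% into the stretch of the path in which the bonds change, the electronic energy at B3LYP-D3(BJ)/def2-SVP in the gas phase stands at 23.3 kcal/mol above the complex of the two partners; C6-C4 is 2.63 Å long (bond order 0.14), C2-C7 is 1.93 Å long (0.49), C6-N3 is 1.37 Å long (1.28), N1-C2 is 1.40 Å long (1.20). The blind forecast that the transition state would be central does not hold: the four forming and breaking bonds have made 19% of their change in bond order at the transition state, on average: by that measure (under 40% early, over 60% late) it is early; where it lies on the way, in per cent of the stretch, is another measure.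

For the height of the climb, the calculation has a 28.2 kcal/mol barrier in electronic energy above the complex of the two partners at ωB97M-V/def2-TZVP//B3LYP-D3(BJ)/def2-SVP in the gas phase. Beside it stands a 23.3 kcal/mol barrier in electronic energy above the complex of the two partners at B3LYP-D3(BJ)/def2-SVP in the gas phase. The blind forecast of 22.0 kcal/mol for the barrier in electronic energy above the complex of the two partners at B3LYP-D3(BJ)/def2-SVP in the gas phase was 1.3 kcal/mol too low, which counts as a hit.

Do the bonds change together or one after the other? C2-C7 is half changed at 24% of the stretch of the path in which the bonds change, and C6-C4 is half changed at 46% of that stretch. For the two bonds to nitrogen, C6-N3 is half changed at 68% of that stretch, and N1-C2 is half changed at 67% of that stretch. Along the path C6-C4 lags behind C2-C7, and along the path N1-C2 and C6-N3 change together. As for the sequence, the blind forecast that C2-C7 would change before N1-C2 along the path holds: along the path N1-C2 lags behind C2-C7. The forecast that the path would run in two stages holds: the path runs in two stages through a single transition state, with no minimum between them.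

Then the bonds to watch are C6-N3 and N1-C2: 98% into the stretch of the path in which the bonds change, the electronic energy at B3LYP-D3(BJ)/def2-SVP in the gas phase stands at 64.9 kcal/mol below the complex of the two partners; C6-C4 is 1.42 Å long (bond order 1.25), C2-C7 is 1.41 Å long (1.39), C6-N3 is 2.24 Å long (0.11), N1-C2 is 2.28 Å long (0.10).

At 98% of that stretch the path is not yet at its end: the energy there lies 35.5 kcal/mol above the minimum at the product end of the path. For the whole step the calculation gives a -100.4 kcal/mol reaction energy in electronic energy between the minima at the two ends of the path at B3LYP-D3(BJ)/def2-SVP in the gas phase.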